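`Fc1ccc(/[CH:4]=[CH:6]/[CH:2]=[CH2:1])cc1.N#C[C:5]#[CH:9]>>N#C[C:5]1=[CH:9][C@H:4](c2ccc(F)cc2)[CH:6]=[CH:2][CH2:1]1`

`CC/[CH:4]=[CH:6]/[CH:2]=[CH2:1].N#C[C:5]#[CH:9]>>CC[C@H:4]1[CH:6]=[CH:2][CH2:1][C:5](C#N)=[CH:9]1`

The two reactions drawn here belong to one class: read from left to right, each is a Diels-Alder reaction with an alkyne as the dienophile.

In the 4-fluorophenyl member and the ethyl member alike, the alkyne partner is one small molecule: two carbons, C5 and C9, joined by a triple bond, with a cyano group on C5 and a hydrogen on C9. The diene has the same four-carbon chain in both. C1, a methylene end, is double-bonded to C2; C2 is singly bonded to C6; and C6 is double-bonded to C4. Two new bonds form, C1-C5 and C4-C9, and no bond breaks. The chain and the alkyne close up into a ring of six carbons: C1, C2, C6, C4, C9 and C5. In that ring C2-C6 rises to a double bond, C1-C2 drops to a single bond, C6-C4 drops to a single bond, and C5-C9 drops to a double bond.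

The one group that changes stands on C4, which is directly on a reacting atom, at the end of the new bond C4-C9. In the 4-fluorophenyl member it is a benzene ring with fluorine on the ring carbon opposite the point of attachment. In the ethyl member it is a two-carbon chain. Each product has the cyano group on C5, and C1 is now a ring methylene. C4 carries the changed group and one hydrogen, and is drawn as a stereocentre.

Every barrier below is an electronic energy in the gas phase; the energies at both levels rest on the geometries optimised at B3LYP-D3(BJ)/def2-SVP; the zero of both barriers is the separated molecules; no lower barrier is named where the two lie within 1.0 kcal/mol.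

At B3LYP/def2-SVP the barrier is 22.7 kcal/mol for the 4-fluorophenyl member and 21.0 kcal/mol for the ethyl member: the two lie 1.7 kcal/mol apart, and the ethyl member has the lower barrier.

The barriers at B3LYP-D3(BJ)/def2-SVP are 14.1 kcal/mol for the 4-fluorophenyl member and 13.4 kcal/mol for the ethyl member; at 0.7 kcal/mol apart the two are too close to call.

The 4-fluorophenyl member's barrier moves by -8.6 kcal/mol from B3LYP/def2-SVP to B3LYP-D3(BJ)/def2-SVP, the ethyl member's by -7.6 kcal/mol; the ethyl member's barrier less the 4-fluorophenyl member's makes a gap of -1.7 kcal/mol before the change and of -0.7 kcal/mol after, a move of 1.0 kcal/mol.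

Taking the counted pairs of the class together, 215 pairs of 239 reactions, a gap moves by 0.4 kcal/mol in the median where a barrier moves by 8.9 kcal/mol (sizes alone), and by 1.2 kcal/mol or less in eight pairs of ten; of the 133 pairs with a called gap at B3LYP/def2-SVP the order is the same at B3LYP-D3(BJ)/def2-SVP for 114, the other way round for none and too close to call for 19; the class's count takes in this pair too.

For a further pair of this class, the gap at B3LYP/def2-SVP stands for the gap at B3LYP-D3(BJ)/def2-SVP, give or take 1.2 kcal/mol in eight cases of ten; the barriers themselves move at least twice as far: 8.9 kcal/mol in the median against 0.4 kcal/mol; these numbers are on the change of level alone, not on how true either level is.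

Here the gap moves by 1.0 kcal/mol, which is within the allowance of 1.2 kcal/mol; the order of the two is called at B3LYP/def2-SVP and too close to call at B3LYP-D3(BJ)/def2-SVP.

How often such an estimate holds was counted on some computed cases of the class; for further cases it may hold less often.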